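Which bonds change when the two molecules of this step join, and what does the calculation give for its reaction energy?

Each of the two molecules in `O=[C:3]=[CH:5]Br.BrC=[C:2]=[O:8]>>O=[C:3]1[C@H:5](Br)/[C:2](=C/Br)[O:8]1` carries one bromine, on the end carbon of its ketene unit.

The step drawn here, read from left to right, is a [2+2] cycloaddition of two ketenes to a 4-alkylidene beta-lactone (the diketene type).

On the left stand two molecules of one compound, labelled differently. In `O=[C:3]=[CH:5]Br` the atoms that react are the central carbon C3 and the bromine-bearing carbon C5. In `BrC=[C:2]=[O:8]` they are the central carbon C2 and its oxygen O8. On the right stands one molecule, `O=[C:3]1[C@H:5](Br)/[C:2](=C/Br)[O:8]1`, which holds a four-membered ring of C3, C5, C2 and O8.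

The new bonds are C5-C2, between the two carbon skeletons, and C3-O8, between the central carbon of one molecule and the oxygen of the other. No bond is lost outright. C5-C3 drops to a single bond, and C2-O8 drops to a single bond. C5 is a stereocentre in the product, and the double bond outside the ring at C2 is drawn with a defined geometry.

Both reaction energies are differences between the separate, relaxed molecules of the two sides, product side less reactant side; the geometries, the harmonic frequencies and the energies all come from one level, B3LYP-D3(BJ)/def2-SVP in the gas phase; throughout this class two molecules become one; 298.15 K, every species an ideal gas at 1 atm.

The correction of this step is +17.2 kcal/mol: its reaction energy is -34.2 kcal/mol in electronic energy and -17.0 kcal/mol in free energy.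

By itself the entropy term is +14.2 kcal/mol: of two molecules' translation and rotation only one molecule's is left in the product; the rest of the correction, +3.0 kcal/mol, is zero-point energy and thermal enthalpy.

Leaving the class aside and counting all 22,021 computed steps in which two molecules become one, none larger than 28 non-hydrogen atoms, the median correction is +18.1 kcal/mol, four in five from +16.1 kcal/mol to +19.7 kcal/mol; a step of an unknown class can go by this: add 18.1 kcal/mol to its electronic reaction energy, give or take 2.0 kcal/mol. The margin is too narrow for some kinds of joining, though, whose correction is only about 15 kcal/mol.

In this class by itself 134 steps are counted: a median correction of +17.4 kcal/mol, with four in five from +16.9 kcal/mol to +18.1 kcal/mol; the step told here stands inside that range.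

For a further step of the class: add 17.4 kcal/mol to its electronic reaction energy to obtain the one in free energy; margin 0.7 kcal/mol (how far that range reaches from its median); the margins told here describe the correction's spread, not the reaction energy's accuracy.

For this step the count of molecules alone leads to -16.1 kcal/mol, the calculation to -17.0 kcal/mol: a gap of 0.9 kcal/mol, inside the count's margin of 2.0 kcal/mol.

The class's rule, worked likewise: -34.2 kcal/mol plus 17.4 kcal/mol gives -16.8 kcal/mol, 0.2 kcal/mol from the computed -17.0 kcal/mol, inside the class's margin of 0.7 kcal/mol; on this step the class's rule is the closer of the two.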